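`c1ccc([C@@H:6]([O:1][CH:8]=[CH2:2])[CH:9]=[CH2:4])cc1>>c1ccc(/[CH:6]=[CH:9]/[CH2:4][CH2:2][CH:8]=[O:1])cc1`

`CC(C)[C@H:6]([O:1][CH:8]=[CH2:2])[CH:9]=[CH2:4]>>CC(C)/[CH:6]=[CH:9]/[CH2:4][CH2:2][CH:8]=[O:1]`

Read from left to right, both reactions drawn here are of one class: each is a Claisen-type [3,3]-sigmatropic rearrangement of an allyl vinyl or allyl aryl ether, sulfide or amine.

What stays the same in the phenyl member and the isopropyl member is the reacting chain of six atoms, running C2, C8, O1, C6, C9, C4. Each molecule is an ether. Oxygen O1 carries a vinyl group on one side, with C8 double-bonded to the end carbon C2, and the carbon C6 on the other side. From C6 a second vinyl group runs out, with C9 double-bonded to the end carbon C4, and C6 also carries one hydrogen. In both reactions the new bond C2-C4 forms between the two end carbons and O1-C6 breaks. In the same step C8-O1 rises to a double bond and C6-C9 rises to a double bond, while C2-C8 drops to a single bond and C9-C4 drops to a single bond. The one group that is changed is the remaining substituent on C6: a phenyl ring in the phenyl member, an isopropyl group in the isopropyl member. It sits directly on a reacting atom, the carbon whose bond to O1 breaks. Each product is an open-chain aldehyde: O1 and C8 form the carbonyl at one end, C2 and C4 are two methylene carbons, and a trans double bond joins C9 to C6, which still bears the changed group.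

Each structure is the one optimised at B3LYP-D3(BJ)/def2-SVP, whatever the level of its energy; both members' barriers are counted from the reactant at its lowest located minimum; at 1.0 kcal/mol or less a gap counts as too close to call; electronic energy and the gas phase apply to every barrier here.

At B3LYP/def2-SVP the barrier is 25.3 kcal/mol for the phenyl member and 27.0 kcal/mol for the isopropyl member; the gap is 1.7 kcal/mol, and the lower barrier is the phenyl member's.

At B3LYP-D3(BJ)/def2-SVP, the phenyl member has a barrier of 24.5 kcal/mol and the isopropyl member one of 25.7 kcal/mol; the gap is 1.2 kcal/mol, and the lower barrier is the phenyl member's.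

With the change of level the phenyl member's barrier moves by -0.8 kcal/mol and the isopropyl member's by -1.3 kcal/mol; the gap, the isopropyl member's barrier less the phenyl member's, goes from +1.7 kcal/mol to +1.2 kcal/mol: a move of 0.5 kcal/mol.

For the 1,500 pairs counted in this class, which 1,538 reactions make up, 3.3 kcal/mol is the median size of a barrier's move and 0.5 kcal/mol that of a gap's; eight of ten gaps move by 1.0 kcal/mol or less; counted over the 877 pairs whose gap is called at B3LYP/def2-SVP: the same order at B3LYP-D3(BJ)/def2-SVP in 732, the other order in none, too close to call in 145; the count takes in this pair too.

If a further pair of this class is in question, carry the gap over from B3LYP/def2-SVP to B3LYP-D3(BJ)/def2-SVP unchanged and allow 1.0 kcal/mol, which covers eight cases of ten; a single barrier is another matter: its median move, 3.3 kcal/mol, is at least twice the gap's, 0.5 kcal/mol; none of these numbers says how accurate either level is.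

Worked on this pair: a move of 0.5 kcal/mol, within the allowance of 1.0 kcal/mol; and the order stands: the lower barrier is the phenyl member's at B3LYP/def2-SVP and at B3LYP-D3(BJ)/def2-SVP.

How often such an estimate holds was counted on some computed cases of the class; for further cases it may hold less often.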